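Which bonds, named by their atom labels, have to be made and broken in `CS[C:5](=[S:4])[O:8][c:7]1ccc(C(C)C)cc1>>CS[C:5]([S:4][c:7]1ccc(C(C)C)cc1)=[O:8]`? The step drawn here, read from left to right, is a 1,3 shift of an aryl group from oxygen to sulfur in O-aryl thiono compounds. You can read the answer at the ring carbon: C7-S4 forms and C7-O8 breaks. What is the molecule on the left? Its central carbon, C5, has three partners: S4 through a double bond, O8 through a single bond, and the sulfur of a methylthio group through a single bond. O8 links C5 to C7, a carbon of a benzene ring, and S4 has C5 as its one partner. And the molecule on the right? C5 has a double bond to O8, a single bond to S4, and a single bond to the methylthio sulfur. S4 links C5 to C7, and O8 has C5 as its one partner. What does this ask of the bonds at C5? O8-C5 rises to a double bond, and C5-S4 drops to a single bond. What sits around C7? It has two ring carbons as neighbours and carries no hydrogen. Para to C7 stands an isopropyl group. Each side is one neutral molecule, and the two are isomers. One set of geometries, optimised at B3LYP-D3(BJ)/def2-SVP, serves both levels; the comparison is of electronic energies in the gas phase; each reaction energy is taken between the reactant and the product, each at its lowest located minimum. This step's reaction energy reads -13.4 kcal/mol at B3LYP-D3(BJ)/def2-SVP and -15.8 kcal/mol at B3LYP-D3(BJ)/def2-TZVP: the reaction energy shifts by -2.4 kcal/mol. For this class (253 counted steps), the shift has its median at -2.4 kcal/mol; -2.9 kcal/mol to -2.2 kcal/mol holds eight of ten; this step, one of those counted, lies inside that span. With a further step of this class in hand, its reaction energy at B3LYP-D3(BJ)/def2-SVP less 2.4 kcal/mol stands for the one at B3LYP-D3(BJ)/def2-TZVP, usually to within 0.5 kcal/mol, that span's farthest reach from its median; the margin is on the shift between the two levels alone, not on how accurate either level is. On this step -13.4 kcal/mol less 2.4 kcal/mol gives -15.8 kcal/mol, which is the value computed at B3LYP-D3(BJ)/def2-TZVP to the tenth; without the median shift the two values lie 2.4 kcal/mol apart.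

How often such an estimate holds was counted on some computed cases of the class; for further cases it may hold less often.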